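`C[C:9]1(C)[CH:8]=[CH:2][CH:3]=[C:7](C2OCCO2)[S:4]1`

S4-C9 is the one bond that has to break in `C[C:9]1(C)[CH:8]=[CH:2][CH:3]=[C:7](C2OCCO2)[S:4]1>>C[C:9](C)=[CH:8]/[CH:2]=[CH:3]\[C:7](C1OCCO1)=[S:4]`, and the drawing shows no new bond between atoms that were apart. The ring as drawn has six atoms, S4, C9, C8, C2, C3 and C7. C9 carries two methyl groups, and C7 carries a five-membered ring with two oxygens. The rest of the drawing changes with the break. S4-C7 rises to a double bond, C9-C8 rises to a double bond and C2-C3 rises to a double bond, while C8-C2 drops to a single bond and C3-C7 drops to a single bond. In the product, C9 is a double-bonded carbon carrying both methyl groups, and S4 is a terminal sulfur on C7.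

The step drawn here, read from left to right, is a six-electron ring opening of a 2H-thiopyran, in which the bond from sulfur to the saturated ring carbon breaks, to an open-chain thiocarbonyl compound with a cis middle double bond.

Anyone who wants to make or keep a ring like this has some plain questions. How high is the barrier to opening it? What does the whole step cost in energy? And how far do those numbers differ from one level of theory to another?

The saddle point and the minima on both sides were optimised at B3LYP-D3(BJ)/def2-SVP, and every other level here is a single point on those same structures. Here the level is B3LYP-D3(BJ)/def2-SVP in the gas phase, energies are told in electronic energy and a barrier is measured from the reactant at its lowest located minimum, save where something else is named. For the ring opening, the calculation finds a 25.0 kcal/mol barrier above the reactant at its lowest located minimum, in electronic energy at B3LYP-D3(BJ)/def2-SVP in the gas phase. The open chain comes with a reaction energy of 14.1 kcal/mol between the reactant and the product, each at its lowest located minimum, in electronic energy at B3LYP-D3(BJ)/def2-SVP in the gas phase.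

The next level changes the basis set and keeps everything else. What barrier does it give on these structures? Single points on those geometries come out with a 25.0 kcal/mol barrier above the reactant at its lowest located minimum, in electronic energy at B3LYP-D3(BJ)/6-31G(d)//B3LYP-D3(BJ)/def2-SVP in the gas phase. From B3LYP-D3(BJ)/def2-SVP to B3LYP-D3(BJ)/6-31G(d)//B3LYP-D3(BJ)/def2-SVP the barrier, counted from the reactant at its lowest located minimum, moves by 0.0 kcal/mol: the two values count as about the same; both barriers are in electronic energy in the gas phase. And the cost of the whole step? For that, the same single points give a reaction energy of 13.6 kcal/mol between the reactant and the product, each at its lowest located minimum, in electronic energy at B3LYP-D3(BJ)/6-31G(d)//B3LYP-D3(BJ)/def2-SVP in the gas phase.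

The last level keeps that basis set and leaves out the dispersion term. What does the saddle point come to now? Here the calculation has a 24.7 kcal/mol barrier above the reactant at its lowest located minimum, in electronic energy at B3LYP/6-31G(d)//B3LYP-D3(BJ)/def2-SVP in the gas phase. From B3LYP-D3(BJ)/def2-SVP to B3LYP/6-31G(d)//B3LYP-D3(BJ)/def2-SVP the barrier, counted from the reactant at its lowest located minimum, moves by 0.3 kcal/mol: the two values count as about the same; both barriers are in electronic energy in the gas phase. For the open chain, this last set of single points has a reaction energy of 9.7 kcal/mol between the reactant and the product, each at its lowest located minimum, in electronic energy at B3LYP/6-31G(d)//B3LYP-D3(BJ)/def2-SVP in the gas phase. Outside that comparison, ωB97M-V/def2-TZVP, which benchmarks usually find more accurate, gives this step a barrier of 33.3 kcal/mol and a reaction energy of +21.4 kcal/mol on the same geometries.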